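`C[S@@:7](=[O:1])[CH2:5][CH2:8]C=O>>C[S:7][OH:1].O=C[CH:8]=[CH2:5]`

`C[S@@:7](=[O:1])[CH2:5][CH2:8]C(=O)C(F)(F)F>>C[S:7][OH:1].O=C(C(F)(F)F)[CH:8]=[CH2:5]`

The two reactions shown share their class: either one, taken from left to right as drawn, is a sulfoxide syn elimination.

One change separates the two left-hand structures: the group on C8 is a formyl group in the formyl member and a trifluoroacetyl group in the trifluoroacetyl member, whose carbonyl carbon carries a trifluoromethyl group where the formyl carbon carries a hydrogen. On the left of each reaction stands one molecule, a sulfoxide: S7 bears a methyl group, O1 and C5; C5 is bonded to C8; and C8 bears H8 and the varied group. On the right stand two molecules. One, shared by both members, is a sulfenic acid, with the methyl group and O1 on S7 and the former H8 on O1. The other is an unsaturated carbonyl compound ending in a methylene group at C5, and it differs between the members by the varied group. The right-hand side has the bond H8-O1, absent on the left, C8-C5 rises to a double bond, and S7-O1 drops to a single bond. Gone are H8-C8 and C5-S7. The varied group stands directly on C8 on both sides, so it sits on an atom whose bonds change: on the left next to C5, on the right at one end of the new double bond.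

The four numbers rest on the structures optimised at B3LYP-D3(BJ)/def2-SVP, on which the harmonic frequencies are computed at the same level; the level B3LYP-D3(BJ)/def2-SVP and the gas phase are common to the four reaction energies; one definition serves both members: right-hand side less left-hand side, taken between the separate, relaxed molecules of the two sides; two reaction energies within 1.0 kcal/mol of each other are too close to call; otherwise the more negative one is named as the lower; each free energy is that of ideal gases at 1 atm and 298.15 K; one molecule ends as two in both reactions: translation and rotation are gained at the cost of vibration, a gain of entropy that the free energy counts and the electronic energy does not.

In electronic energy the formyl member shows a reaction energy of 11.4 kcal/mol, the trifluoroacetyl member one of 13.8 kcal/mol; the difference comes to 2.4 kcal/mol, and the lower value belongs to the formyl member.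

The formyl member has a reaction energy of -3.1 kcal/mol in free energy, the trifluoroacetyl member one of -2.4 kcal/mol; neither is named as the lower, since 0.7 kcal/mol is too close to call.

The difference, the trifluoroacetyl member's reaction energy less the formyl member's, is itself a reaction energy: that of a formal exchange, the trifluoroacetyl member's reaction run forwards and the formyl member's run backwards.

On going from electronic energy to free energy the reaction energy of the formyl member shifts by -14.5 kcal/mol, the one of the trifluoroacetyl member by -16.2 kcal/mol; the difference between the two changes by 1.7 kcal/mol, from +2.4 kcal/mol to +0.7 kcal/mol.

In this class, where 74 pairs of 69 reactions are counted, one reaction energy shifts by 15.5 kcal/mol and a pair's difference by 0.8 kcal/mol (median sizes); in eight pairs out of ten the difference changes by 1.5 kcal/mol at most; of 47 pairs with a lower member in electronic energy, that member is still the lower in free energy in 40, the other one in none, and the call is too close in 7; that count includes this pair.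

Given a further pair from this class, the difference in free energy can be put equal to the one in electronic energy, a rule that is off by 1.5 kcal/mol or less eight times out of ten; the ranking is kept in 40 of 47 ranked pairs; for a single reaction energy the median shift is 15.5 kcal/mol, two times the difference's 0.8 kcal/mol or more; the counts compare one setting with the other and give no verdict on the harmonic treatment.

In this pair the difference changes by 1.7 kcal/mol, outside the rule's 1.5 kcal/mol; in electronic energy the lower reaction energy belongs to the formyl member; in free energy the call is too close.

How often such an estimate holds was counted on some computed cases of the class; for further cases it may hold less often.

With the geometries unchanged, a better level, ωB97M-V/def2-TZVP, gives electronic reaction energies of +17.4 kcal/mol for the formyl member and +19.1 kcal/mol for the trifluoroacetyl member. In free energy that makes +2.9 kcal/mol for the formyl member and +2.9 kcal/mol for the trifluoroacetyl member, which is uphill, not downhill.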